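`CC(=O)[C@H]1[N:7]([CH3:9])[CH2:4]1`

H9-H4, C9-H9 and C4-H4 are the bonds to make and break in `CC(=O)[C@H]1[N:7]([CH3:9])[CH2:4]1>>CC(=O)[C@H]1[N+:7]([CH2-:9])=[CH:4]1.[H][H]`. The bonds that change in this step: a hydrogen-hydrogen bond forms, two carbon-hydrogen bonds break and a carbon-nitrogen single bond becomes a double bond; the members of its class, steps that start from one molecule, drawn from two public data sets and recomputed here, share this pattern. The class takes in which changing bonds share an atom and leaves out all else in a structure; in size the members go up to 7 non-hydrogen atoms.

The reactant `CC(=O)[C@@H]1[CH2:4][N:7]1[CH3:9]` is an aziridine: a three-membered ring of one nitrogen and two carbons. The ring nitrogen is N7, and it carries a methyl group whose carbon is C9. C4 is the ring methylene bonded to N7. The third ring atom carries one hydrogen and an acetyl group, and it is the stereocentre as drawn. C9 starts with three hydrogens, H9 and two unlabelled ones. C4 starts with two, H4 and one unlabelled. The two hydrogens that leave stand on different carbons, and both of those carbons are bonded to N7. C9-H9 breaks, C4-H4 breaks, and H9-H4 forms, which gives dihydrogen, `[H][H]`. What is new in the other product, `[CH2-:9][N+:7]1=[CH:4][C@H]1C(C)=O`, is a double bond inside the ring between N7 and C4, with C4 now bearing a single hydrogen. N7 bears a formal plus charge. C9 is now a methylene end with a formal minus charge, and the two formal charges cancel over the molecule.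

Counted from the minimum at the reactant end of the path: electronic energies, gas phase, geometries from B3LYP-D3(BJ)/def2-SVP throughout. -1.5 kcal/mol: by so much this step's barrier moves from B3LYP/def2-SVP, 84.7 kcal/mol, to B3LYP-D3(BJ)/def2-SVP, 83.2 kcal/mol. Among the 49 steps of its class computed alike the median move is -1.6 kcal/mol; between -2.1 kcal/mol and -1.2 kcal/mol lie eight of ten: this step lies inside that span. For a next step of this class computed alike, add the class's median to its barrier at B3LYP/def2-SVP and allow 0.5 kcal/mol either way for the barrier at B3LYP-D3(BJ)/def2-SVP: in the class itself that held for eight of ten or more of the steps. This step's own barriers, 84.7 kcal/mol at B3LYP/def2-SVP and 83.2 kcal/mol at B3LYP-D3(BJ)/def2-SVP, differ by 1.5 kcal/mol; adding the median gives 83.1 kcal/mol and leaves 0.1 kcal/mol: within the allowance. This step is one of the 49 steps counted.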